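The forecaster thought first of two carbon-carbon double bonds held close by one nitrogen atom. That reading starts from the drawn reactant `C/[C:7](O)=[C:5](/N)N/[CH:3]=[CH:4]/O`. C7 carries a methyl and a hydroxy group and is doubly bonded to C5. C5 carries an amino group and the bridging nitrogen. That nitrogen leads on to C3, which is doubly bonded to C4, and C4 bears a hydroxy group. In the product `C[C:7]1(O)[C:5]2(N)N[CH:3]2[CH:4]1O` the new bonds C5-C3 and C7-C4 are in place. C7, C5, C3 and C4 then make a four-membered ring, and C5, the nitrogen and C3 make a three-membered ring that shares an edge with it.

What would somebody with only these drawings say about the climb? The forecaster reasoned that closing two small fused rings at once should place the product high above the reactant. From that it expected a saddle point that looks like the product. The forecaster judged both double bonds to be rich in electrons, so it expected no polarisation that could ease the closure. It also expected a penalty from orbital symmetry and from giving up two conjugated pi systems. The barrier should therefore stand well above that of an ordinary pericyclic step, the forecaster concluded.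

And the two new bonds? The forecaster pictured C7 as the nucleophilic end of its double bond and C4 as the comparatively electrophilic partner, so it expected that contact to be the tighter one at the saddle point. The forecaster thought the nitrogen bridge would force C5 and C3 into poor overlap, so it expected that pair to stand wider apart.

What has to be known before any of this can be weighed? The geometry of the saddle point comes before anything else. There the reacting atoms form a ring of four. The optimised structure has C5-C3 measuring 2.18 Å at the transition state. On this distance, the forecast of 2.30 Å for C5-C3 was 0.12 Å too long, which counts as a hit. For reference, the closed ring shows C5-C3 measuring 1.53 Å at the product end of the path. How close has the other pair come? The same structure shows C7-C4 measuring 1.94 Å at the transition state. The forecast of 2.00 Å for C7-C4 was 0.06 Å too long, which counts as a hit. At the far end of the path one finds C7-C4 measuring 1.58 Å at the product end of the path.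

A distance says where the atoms are; how much bonding is there calls for another quantity, and its definition is needed: the charges are IAO charges and the bond orders are of Wiberg's kind, in the IAO basis, at B3LYP-D3(BJ)/def2-SVP. By that measure the bond order of C7-C4 at the transition state, 0.52, is larger than that of C5-C3, 0.24. What is left of the two double bonds? The calculation finds a bond order of 1.21 for C5-C7 at the transition state and a bond order of 1.32 for C4-C3. Does charge collect anywhere on the four-atom ring? C3 starts with -0.13 e on C3 at the reactant end of the path and reaches -0.30 e on C3 at the transition state. Its new partner C5 goes from 0.14 e on C5 at the reactant end of the path to 0.22 e on C5 at the transition state.

How high is the climb? A convention has to be fixed before an energy means anything: what follows is electronic energy at ωB97M-V/def2-TZVP on geometries from B3LYP-D3(BJ)/def2-SVP in the gas phase wherever nothing else is named, with each barrier counted from the minimum at the reactant end of the path. The answer also depends on the functional, and it is worth seeing the spread. With the geometry method itself the step has a 52.7 kcal/mol barrier in electronic energy above the minimum at the reactant end of the path at B3LYP-D3(BJ)/def2-SVP in the gas phase. A second functional yields a 55.9 kcal/mol barrier in electronic energy above the minimum at the reactant end of the path at M06-2X/def2-TZVP//B3LYP-D3(BJ)/def2-SVP in the gas phase. The reference value is a 53.7 kcal/mol barrier in electronic energy above the minimum at the reactant end of the path at ωB97M-V/def2-TZVP//B3LYP-D3(BJ)/def2-SVP in the gas phase. As to the height, the blind forecast of 58.0 kcal/mol for the barrier in electronic energy above the minimum at the reactant end of the path at ωB97M-V/def2-TZVP//B3LYP-D3(BJ)/def2-SVP in the gas phase was 4.3 kcal/mol too high. What lies on the other side of the saddle? The bicyclic product comes with a reaction energy of 9.3 kcal/mol in electronic energy between the minima at the two ends of the path at ωB97M-V/def2-TZVP//B3LYP-D3(BJ)/def2-SVP in the gas phase.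

One question remains: how far along its path does the saddle point sit? That needs each forming bond set against its own final value. In the calculation C5-C3 has covered 27% of the way to its product bond order at the transition state, and C7-C4 has covered 56% of the way to its product bond order. Pooling the two, on average the two forming bonds stand at 41% of their change in bond order. Concerning the position, the blind forecast that the transition state would be late does not hold: this is a central transition state.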